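`CC[C:6]#[N+:1][CH2-:7].c1cncc([C:9]#[CH:8])c1`

The labels C6, C7, C8 and C9 mark the atoms between which new bonds have to be made in `CC[C:6]#[N+:1][CH2-:7].c1cncc([C:9]#[CH:8])c1>>CC[C:6]1=[N:1][CH2:7][CH:8]=[C:9]1c1cccnc1`. The step drawn here, read from left to right, is a 1,3-dipolar cycloaddition of a nitrile ylide to an alkyne. Two molecules stand on the left. The nitrile ylide is a three-atom chain: C6 carries an ethyl group and a triple bond to N1, which bears the formal positive charge, and N1 is singly bonded to C7, a methylene carbon with the formal negative charge. The alkyne is a terminal one: C8 carries one hydrogen, and C9 carries a pyridine ring, attached through a ring carbon meta to the ring nitrogen. The product is one neutral molecule with a five-membered ring made of N1, C6, C9, C8 and C7. Two bonds are new on the product side: C6-C9 and C7-C8. No bond breaks. C9-C8, triple in the alkyne, is drawn double in the ring, and the triple bond at N1 is drawn as a double bond to C6. The ethyl group on C6 and the pyridine ring on C9 now stand on neighbouring ring atoms, and C7 is the one saturated ring carbon. The two levels differ in how the energy is computed, not in the structures: the geometries are those of B3LYP-D3(BJ)/def2-SVP; the energies are electronic, in the gas phase; a reaction energy is the difference between the separate, relaxed molecules of the two sides. The reaction energy of this step is -92.4 kcal/mol at B3LYP-D3(BJ)/def2-SVP, -86.8 kcal/mol at B3LYP-D3(BJ)/def2-TZVP: the reaction energy shifts by +5.6 kcal/mol. Among the 296 steps counted for this class, the shift has its median at +5.6 kcal/mol; +5.1 kcal/mol to +6.4 kcal/mol holds eight of ten; among those counted, this step lies inside that span. Given a further step of the class, the estimate of the reaction energy at B3LYP-D3(BJ)/def2-TZVP is the value at B3LYP-D3(BJ)/def2-SVP plus 5.6 kcal/mol, usually to within 0.8 kcal/mol (how far that span reaches from its median); that margin is on the change of level alone. On this step -92.4 kcal/mol plus 5.6 kcal/mol gives -86.8 kcal/mol, which is the value computed at B3LYP-D3(BJ)/def2-TZVP to the tenth.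

How often such an estimate holds was counted on some computed cases of the class; for further cases it may hold less often.

This step's reaction energy is better taken from ωB97M-V/def2-TZVP, which on the same geometries gives -96.2 kcal/mol.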